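How high is the barrier of this step, and what does "the barrier" mean when one saddle point can carry several numbers?

Look first at what sits on the reacting atoms in the drawing: `C[N-:6][N+:2]#[C:8]c1ccc(F)cc1.CCO[C:3]#[CH:9]>>CCO[c:3]1[n:6](C)[n:2][c:8](-c2ccc(F)cc2)[cH:9]1`. N6 carries a methyl group and the formal negative charge, and its neighbour N2 carries the formal positive charge. N2 is triply bonded to C8, and C8 carries a para-fluorophenyl ring. On the other partner, C3 carries an ethoxy group through its oxygen, C9 carries a hydrogen, and a triple bond joins C3 and C9. As drawn, from left to right, this step is a 1,3-dipolar cycloaddition of a nitrile imine to an alkyne. Two bonds form, C8-C9 and N6-C3. The product holds a five-membered ring with two adjacent nitrogens, and the ethoxy group, the methyl group and the fluorinated ring all stay on it.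

A forecaster who saw only these structures would start from the alkyne. The forecaster reasoned that the ethoxy oxygen would push density toward C9. It reasoned that C8 should seek that carbon while C3 should pair with the anionic N6. The forecaster judged both partners reactive, so it expected a low barrier. The forecaster expected a strongly downhill reaction, because pi bonds would be traded for sigma bonds and the product would gain stabilization from its ring.

Now for numbers, and a convention comes with them: what follows is electronic energy at ωB97M-V/def2-TZVP on geometries from B3LYP-D3(BJ)/def2-SVP in the gas phase wherever nothing else is named, with each barrier counted from the separated molecules. On that count, the calculation gives this step a barrier in electronic energy above the separated molecules at ωB97M-V/def2-TZVP//B3LYP-D3(BJ)/def2-SVP in the gas phase that comes to 8.7 kcal/mol. The blind forecast of 9.5 kcal/mol for the barrier in electronic energy above the separated molecules at ωB97M-V/def2-TZVP//B3LYP-D3(BJ)/def2-SVP in the gas phase was 0.8 kcal/mol too high, which counts as a hit.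

The starting point is the first thing we can move. The two partners can form a complex, and the count can begin there. The saddle point then has a barrier in electronic energy above the complex of the two partners at ωB97M-V/def2-TZVP//B3LYP-D3(BJ)/def2-SVP in the gas phase that comes to 12.2 kcal/mol. A second pair of zeros belongs to the method that supplied the geometries. Counted from the complex of the two partners the barrier in electronic energy at B3LYP-D3(BJ)/def2-SVP in the gas phase is 6.4 kcal/mol higher than counted from the separated molecules. The depth of the complex is no sharp number here: in a double-zeta basis close partners borrow each other's basis functions, and that lowers both the complex and the transition state by a few kcal/mol against the separated molecules.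

Next comes the method. We hold every structure fixed and recompute only the energy. Keeping the structures of the saddle point and of the minima on both sides as B3LYP-D3(BJ)/def2-SVP gave them, the barrier in electronic energy above the separated molecules in the gas phase is 3.8 kcal/mol at B3LYP-D3(BJ)/def2-SVP, 9.9 kcal/mol at M06-2X/def2-TZVP, 3.6 kcal/mol at PBE0-D3(BJ)/def2-SVP and 8.7 kcal/mol at ωB97M-V/def2-TZVP. Each result can be set against the geometry's own method. In electronic energy in the gas phase, the change from B3LYP-D3(BJ)/def2-SVP to M06-2X/def2-TZVP//B3LYP-D3(BJ)/def2-SVP raises the barrier, counted from the separated molecules, by 6.1 kcal/mol. In electronic energy in the gas phase, the change from B3LYP-D3(BJ)/def2-SVP to PBE0-D3(BJ)/def2-SVP//B3LYP-D3(BJ)/def2-SVP moves the barrier, counted from the separated molecules, by 0.2 kcal/mol, which counts as about the same.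

The continuum models come last. Going from the gas phase to a conductor-like polarizable continuum model of acetonitrile at B3LYP-D3(BJ)/def2-SVP, in electronic energy, raises the barrier, counted from the separated molecules, by 2.7 kcal/mol, and going from the gas phase to the SMD (solvation model based on density) continuum model of acetonitrile at B3LYP-D3(BJ)/def2-SVP, in electronic energy, raises the barrier, counted from the separated molecules, by 2.2 kcal/mol. The second solvent gets the same treatment. Going from the gas phase to a conductor-like polarizable continuum model of toluene at B3LYP-D3(BJ)/def2-SVP, in electronic energy, raises the barrier, counted from the separated molecules, by 1.5 kcal/mol, and going from the gas phase to the SMD (solvation model based on density) continuum model of toluene at B3LYP-D3(BJ)/def2-SVP, in electronic energy, raises the barrier, counted from the separated molecules, by 1.2 kcal/mol.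

Where does the step lead? The step has a -122.9 kcal/mol reaction energy in electronic energy between the separate, relaxed molecules of the two sides at ωB97M-V/def2-TZVP//B3LYP-D3(BJ)/def2-SVP in the gas phase. The blind forecast of -80.0 kcal/mol for the reaction energy in electronic energy between the separate, relaxed molecules of the two sides at ωB97M-V/def2-TZVP//B3LYP-D3(BJ)/def2-SVP in the gas phase was 42.9 kcal/mol too high. The path shows a -118.7 kcal/mol reaction energy in electronic energy between the minima at the two ends of the path at ωB97M-V/def2-TZVP//B3LYP-D3(BJ)/def2-SVP in the gas phase. The geometry's own method gives a -113.5 kcal/mol reaction energy in electronic energy between the minima at the two ends of the path at B3LYP-D3(BJ)/def2-SVP in the gas phase.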